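Look at the reaction as drawn, and name for yourself the groups on each reacting atom: `[H]/N=[C:3](\C)[N+:5](=[C:9](C)C)[CH-:2]C>>[H]/N=[C:3](\C)[CH:2](C)[N:5]=[C:9](C)C`. A carbon-carbon bond forms and a carbon-nitrogen bond breaks: this pattern the step shares with the other members of its class, steps that start from one molecule, all from a public data set, all recomputed at one level. For the class it counts which bonds change and which of them share an atom, nothing else in the molecule; no member has more than 10 non-hydrogen atoms.

What sits at C3? You find a methyl group, a double bond to a nitrogen that carries one hydrogen, and a single bond to N5. C3 is an imine carbon, and N5 is its neighbour. What sits at N5? This atom carries the formal positive charge and holds three carbons: C3, C2 and, through a double bond, C9. C9 bears two methyl groups. And C2? Here you see the formal negative charge, on a carbon with one hydrogen and one methyl group, bonded to N5. The reactant is one neutral molecule with its two opposite formal charges on neighbouring atoms, N5 and C2.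

Which bonds change? C3-N5 breaks and C2-C3 forms, and C3 has C2 as its new partner in place of N5. At the saddle point, three of the four labelled atoms form a ring, and the other labelled atom lies outside it.

What is new in the product? C2 now bears C3, N5, a methyl group and a hydrogen, and it has no formal charge. N5 has no formal charge either, and it now holds two carbons, C2 and C9.

One level throughout, B3LYP-D3(BJ)/def2-SVP, geometries and harmonic frequencies included; 298.15 K, an ideal gas at 1 atm; in this class one molecule passes through the saddle point; each barrier is taken from the minimum at the reactant end of the path. To the electronic barrier are added the changes in zero-point energy and thermal enthalpy and the entropy term, which is minus the temperature times the change in entropy. This step's barrier goes from 21.4 kcal/mol in electronic energy to 21.6 kcal/mol in free energy: by +0.2 kcal/mol. A lone molecule gives up neither its translation nor much of its rotation on the way up, so the entropy term stays small: +1.6 kcal/mol. 135 of this class's steps give a median correction of -1.6 kcal/mol; their middle four fifths span -3.1 kcal/mol to -0.2 kcal/mol; the step told here lies over that range. Taking 1.6 kcal/mol off the electronic barrier of each of these steps gave the one in free energy to within 1.5 kcal/mol in at least four cases in five: the margin to keep. Checked on this step itself: 19.8 kcal/mol from the rule, 21.6 kcal/mol from the calculation, a distance of 1.8 kcal/mol, outside the margin.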